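`C[C@@:1]1(c2ccncc2)[CH2:9][CH:7]=[N:2]1>>C/[C:1](c1ccncc1)=[N:2]\[CH:7]=[CH2:9]`

`COc1ccc([C@@:1]2(C)[CH2:9][CH:7]=[N:2]2)cc1>>COc1ccc(/[C:1](C)=[N:2]/[CH:7]=[CH2:9])cc1`

Each of the two reactions drawn here, read from left to right, is a four-electron ring opening of a 1-azetine.

The 4-pyridyl member and the 4-methoxyphenyl member start from the same core: a ring of four atoms, C1, N2, C7 and C9, with a double bond between N2 and C7. C9 is a methylene carbon, C7 carries one hydrogen, and C1 carries none. Besides its two ring bonds, C1 holds a methyl group and one ring substituent. In both reactions the four-membered ring opens at one place: C9-C1 breaks. C9-C7 rises to a double bond, N2-C1 rises to a double bond, and C7-N2 drops to a single bond.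

The methyl group stays put in both. The one group that changes is the other substituent on C1, the atom where the ring opens. In the 4-pyridyl member it is a pyridine ring, joined through the carbon opposite the ring nitrogen. In the 4-methoxyphenyl member it is a benzene ring, joined through the carbon opposite the one bearing the methoxy group. The pyridine nitrogen and the methoxy group stand further off, at the far end of that ring.

Each product is an open-chain isomer of its reactant. C1 keeps the methyl group and the ring substituent and is double-bonded to N2, and N2 bears a vinyl group made up of C7 and C9.

The barriers are given in electronic energy, in the gas phase; which barrier is the lower is said only for gaps over 1.0 kcal/mol; one set of geometries, from B3LYP-D3(BJ)/def2-SVP, serves both levels; for either member a barrier is the height above the reactant at its lowest located minimum.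

At B3LYP-D3(BJ)/def2-SVP one finds a barrier of 31.6 kcal/mol for the 4-pyridyl member and of 29.2 kcal/mol for the 4-methoxyphenyl member; the gap is 2.4 kcal/mol, and the lower barrier is the 4-methoxyphenyl member's.

The barriers at B3LYP-D3(BJ)/def2-TZVP are 30.3 kcal/mol for the 4-pyridyl member and 27.7 kcal/mol for the 4-methoxyphenyl member, a gap of 2.6 kcal/mol with the 4-methoxyphenyl member as the lower.

Set against B3LYP-D3(BJ)/def2-SVP, B3LYP-D3(BJ)/def2-TZVP moves the 4-pyridyl member's barrier by -1.3 kcal/mol and the 4-methoxyphenyl member's by -1.5 kcal/mol; the gap, the 4-methoxyphenyl member's barrier less the 4-pyridyl member's, goes from -2.4 kcal/mol to -2.6 kcal/mol: a move of 0.2 kcal/mol.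

Among 399 counted pairs that 336 reactions of the class form, a barrier's move has a median size of 1.3 kcal/mol, a gap's move one of 0.3 kcal/mol, and eight of ten gaps move by no more than 1.0 kcal/mol; the order that is called at B3LYP-D3(BJ)/def2-SVP, in 266 pairs, stands at B3LYP-D3(BJ)/def2-TZVP in 243, is turned round in none and is too close to call in 23; the count takes in this pair too.

Turning to a further pair of the class, what the gap is at B3LYP-D3(BJ)/def2-SVP serves as the estimate at B3LYP-D3(BJ)/def2-TZVP, and eight of ten stay within 1.0 kcal/mol of that; against a gap's 0.3 kcal/mol, a barrier's own median move is 1.3 kcal/mol: twice as much or more; what is counted is what the change of level does to a pair's gap, not the error of either level.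

Here the gap moves by 0.2 kcal/mol, which is within the allowance of 1.0 kcal/mol; and the order stands: the lower barrier is the 4-methoxyphenyl member's at B3LYP-D3(BJ)/def2-SVP and at B3LYP-D3(BJ)/def2-TZVP.

How often such an estimate holds was counted on some computed cases of the class; for further cases it may hold less often.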